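Question: for the fragmentation `C[C:2](C)([C:5]#N)[C@H:8](O)[CH:6]=O>>C[C:2](C)=[CH:8]O.N#[C:5][CH:6]=O`, what would be estimated from the structures alone for the barrier, for the lengths of the changing bonds and for the position of the transition state, and what does the calculation give for each?

The forecaster could see the drawn structures, the bonds that change, the method and the medium. It could see no energy, no length and no bond order from the calculation. The structures themselves say this much. In the reactant `C[C:2](C)([C:5]#N)[C@H:8](O)[CH:6]=O`, C2 bears two methyl groups and the cyano carbon C5, and C8 bears the hydroxyl group and the aldehyde carbon C6. On the product side stand `C[C:2](C)=[CH:8]O` and `N#[C:5][CH:6]=O`. C6-C5 forms, C2-C5 breaks and C8-C6 breaks, and C2-C8 rises to a double bond. The reacting atoms C2, C5, C6 and C8 form a ring of four atoms at the transition state.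

The forecaster reasoned that a four-centre exchange of this kind should be costly because orbital overlap in so small a ring would be poor. It argued that several features should bring the cost down again. The cyano group was thought to be a good migrating group, since its linear pi system could bridge two carbons almost symmetrically. The forecaster pictured the aldehyde carbon as a welcoming acceptor for the cyano carbon. The two methyl groups were expected to stabilise the developing double bond, and the hydroxyl group was expected to donate into it. From this balance the forecaster inferred its value for the barrier. For the geometry, the forecaster reasoned that the bridging cyano group would keep the two partial bonds to C5 close in length, and it expected C2-C5 to be the slightly longer of the two. The forecaster concluded that the transition state would be central.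

The energies are electronic energies at B3LYP-D3/TZVP in the gas phase, each side as the set optimised it, each molecule on its own: the energies and the saddle point come from the RGD1 data set, which assigned the saddle point to this reaction with a trained classifier and reports no path followed from it at a DFT level. Ours are the bond orders (Wiberg, IAO basis) and the IAO charges, at B3LYP-D3(BJ)/def2-SVP on the set's geometries.

The geometry of the four-membered ring comes before the energies. For the new bond, the optimised saddle point has C6-C5 at 1.81 Å at the transition state, and the forecast of 2.00 Å for C6-C5 is 0.19 Å longer than the calculated value. The bond from the quaternary carbon to the cyano carbon comes next, with C2-C5 at 2.19 Å. The forecast of 2.05 Å for C2-C5 is 0.14 Å shorter than the calculated value and counts as a hit. The two partial bonds to C5, however, differ more in length than the forecaster expected. The remaining breaking bond of the ring appears as C8-C6 at 1.65 Å, and C2-C5 at the transition state, 2.19 Å, is longer than C8-C6, 1.65 Å.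

The bond orders describe the same picture in another measure. Among the ring bonds the calculation finds a bond order of 0.58 for C6-C5 at the transition state, a bond order of 0.24 for C2-C5 and a bond order of 0.76 for C8-C6. The fourth side of the ring shows a bond order of 1.08 for C2-C8. Expressed as shares of each bond's change between reactant and products: C6-C5 has made 56% of its change in bond order, and C2-C5 has made 77% of its change in bond order. For the bond to the aldehyde carbon, C8-C6 has made 22% of its change in bond order. At the transition state, C2-C5 is further along than C8-C6, and C6-C5 is further along than C8-C6 at the transition state. Over the whole ring, the three forming and breaking bonds have made 51% of their change in bond order on average at the transition state. On the position of the saddle point between the two sides, the blind forecast that the transition state would be central holds: the saddle point is central.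

The energies complete the answer. The two products against the reactant give a reaction energy that comes to 30.8 kcal/mol. The back reaction has a reverse barrier of 37.0 kcal/mol above the separate products. In the forward direction the computed result is a barrier above the reactant that comes to 67.8 kcal/mol. As to that height, the blind forecast of 48.0 kcal/mol for the barrier lies 19.8 kcal/mol under the calculated value.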